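I start with the drawing and nothing else: `C[CH:6]=[N+:4]=[N-:5].CC(=O)[C:3](C)=[CH2:1]>>CC(=O)[C@:3]1(C)[C@H:6](C)[N:4]=[N:5][CH2:1]1`. What sits on the reacting atoms? C6 carries a methyl group and one hydrogen. It is tied to N4, and N5 stands at the end of that chain. C3 carries a methyl group and an acetyl group. C1 is a bare methylene end, doubly bonded to C3. So one alkene carbon bears two groups and the other bears none. Which bonds change? C6-C3 forms. N5-C1 forms. C6-N4 drops to a single bond, and C3-C1 drops to a single bond. The ring of the drawn product holds C3, C6, N4, N5 and C1, which makes five atoms. The step drawn here, read from left to right, is a 1,3-dipolar cycloaddition of a diazo compound to an alkene. The saddle point is s-trans: the carbonyl oxygen lies on the side of its bond to C3 away from the double bond C3-C1.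

What would a forecaster make of this from the structures alone? The forecaster reasoned that the acetyl group would lower the unoccupied orbital of the alkene. That should ease the barrier. The forecaster expected the groups on C3 and the methyl on C6 to push it up somewhat. It also expected the s-trans arrangement to cost a little extra, in the mistaken belief that this arrangement gives up some conjugation, when in fact an s-trans enone stays fully conjugated. For the far end of the path, the forecaster reasoned that two pi bonds would be exchanged for two sigma bonds. It expected a clearly downhill reaction energy from that exchange.

Now I need a height for the climb. What follows is electronic energy at ωB97M-V/def2-TZVP on geometries from B3LYP-D3(BJ)/def2-SVP in the gas phase, with each barrier counted from the separated molecules, wherever nothing else is named. The calculation gives a barrier that comes to 11.7 kcal/mol above the separated molecules, in electronic energy at ωB97M-V/def2-TZVP//B3LYP-D3(BJ)/def2-SVP in the gas phase. On the height of this climb, the blind forecast of 13.5 kcal/mol for the barrier in electronic energy above the separated molecules at ωB97M-V/def2-TZVP//B3LYP-D3(BJ)/def2-SVP in the gas phase turned out 1.8 kcal/mol too high, which counts as a hit.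

Is that the only way to count it? I move the zero to the complex. From there I get a barrier that comes to 17.1 kcal/mol above the complex of the two partners, in electronic energy at ωB97M-V/def2-TZVP//B3LYP-D3(BJ)/def2-SVP in the gas phase. Next I want the distance between the two zeros. Counted from the complex of the two partners the barrier in electronic energy at B3LYP-D3(BJ)/def2-SVP in the gas phase is 7.6 kcal/mol higher than counted from the separated molecules. Keep basis-set superposition in mind: with a double-zeta basis, partners that sit close use each other's basis functions, so the complex and the saddle point both come out a few kcal/mol too low relative to the separated molecules.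

I keep the geometries and change the method. The barrier in electronic energy above the separated molecules in the gas phase, always with the saddle point and the minima on both sides as optimised at B3LYP-D3(BJ)/def2-SVP, comes to 7.9 kcal/mol at B3LYP-D3(BJ)/def2-SVP, 15.8 kcal/mol at B3LYP/6-31G(d), 9.1 kcal/mol at M06-2X/6-31G(d), 7.0 kcal/mol at PBE0-D3(BJ)/def2-SVP and 11.7 kcal/mol at ωB97M-V/def2-TZVP. I take the shifts one at a time. Going from B3LYP-D3(BJ)/def2-SVP to B3LYP/6-31G(d)//B3LYP-D3(BJ)/def2-SVP, in electronic energy in the gas phase, raises the barrier, counted from the separated molecules, by 7.9 kcal/mol. Going from B3LYP-D3(BJ)/def2-SVP to M06-2X/6-31G(d)//B3LYP-D3(BJ)/def2-SVP, in electronic energy in the gas phase, raises the barrier, counted from the separated molecules, by 1.2 kcal/mol. Going from B3LYP-D3(BJ)/def2-SVP to PBE0-D3(BJ)/def2-SVP//B3LYP-D3(BJ)/def2-SVP, in electronic energy in the gas phase, moves the barrier, counted from the separated molecules, by 0.9 kcal/mol: the two values count as about the same.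

Last, I put a continuum around the molecules. At B3LYP-D3(BJ)/def2-SVP, in electronic energy, a conductor-like polarizable continuum model of acetonitrile in place of the gas phase moves the barrier, counted from the separated molecules, by 0.2 kcal/mol: the two values count as about the same. At B3LYP-D3(BJ)/def2-SVP, in electronic energy, the SMD (solvation model based on density) continuum model of acetonitrile in place of the gas phase moves the barrier, counted from the separated molecules, by 0.2 kcal/mol: the two values count as about the same. At B3LYP-D3(BJ)/def2-SVP, in electronic energy, a conductor-like polarizable continuum model of toluene in place of the gas phase moves the barrier, counted from the separated molecules, by 0.1 kcal/mol: the two values count as about the same. At B3LYP-D3(BJ)/def2-SVP, in electronic energy, the SMD (solvation model based on density) continuum model of toluene in place of the gas phase moves the barrier, counted from the separated molecules, by 0.3 kcal/mol: the two values count as about the same.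

Where does the step lead? I find a reaction energy that comes to -31.5 kcal/mol between the minima at the two ends of the path, in electronic energy at ωB97M-V/def2-TZVP//B3LYP-D3(BJ)/def2-SVP in the gas phase. I also note a reaction energy that comes to -22.8 kcal/mol between the minima at the two ends of the path, in electronic energy at B3LYP-D3(BJ)/def2-SVP in the gas phase. The two sides show a reaction energy that comes to -37.6 kcal/mol between the separate, relaxed molecules of the two sides, in electronic energy at ωB97M-V/def2-TZVP//B3LYP-D3(BJ)/def2-SVP in the gas phase. The blind forecast of -38.0 kcal/mol for the reaction energy in electronic energy between the separate, relaxed molecules of the two sides at ωB97M-V/def2-TZVP//B3LYP-D3(BJ)/def2-SVP in the gas phase turned out 0.4 kcal/mol too low, which counts as a hit.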